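`C1CC1[C:9](C1CC1)=[S+:3][O-:8].C[C:6]#[C:5]Br`

What happens to these two molecules, bond by bond, when they become one?

Let us take the groups as the drawing has them: two cyclopropyl groups on C9, a methyl group on C6 and a bromine atom on C5, in `C1CC1[C:9](C1CC1)=[S+:3][O-:8].C[C:6]#[C:5]Br>>C[C:6]1=[C:5](Br)[O:8][S:3][C:9]1(C1CC1)C1CC1`. As drawn, from left to right, this step is a 1,3-dipolar cycloaddition of a sulfine (a thiocarbonyl oxide) to an alkyne.

In the sulfine on the left, C9 carries a double bond to S3, and S3 carries O8, with a formal plus charge on S3 and a formal minus charge on O8. These three atoms make the chain that reacts. The partner is an alkyne, whose triple bond joins C6 and C5.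

On the right stands one molecule, `C[C:6]1=[C:5](Br)[O:8][S:3][C:9]1(C1CC1)C1CC1`, with no formal charge and a ring of five atoms. Two bonds are new there: C9-C6 forms at one end of the chain, and O8-C5 forms at the other. C9 is joined to the alkyne carbon that bears the methyl group, and O8 to the alkyne carbon that bears the bromine atom. Nothing is drawn as broken. C9-S3 drops to a single bond, and C6-C5 drops to a double bond inside the ring. C9 is now a carbon with four single bonds.

The geometries, the harmonic frequencies and the energies all come from one level, B3LYP-D3(BJ)/def2-SVP in the gas phase; the two reaction energies told here are taken between the separate, relaxed molecules of the two sides, as the product side's energy less the reactant side's; throughout this class two molecules become one; free energies are for ideal gases at 298.15 K, each species at 1 atm. In electronic energy the reaction energy is -59.7 kcal/mol, in free energy -43.1 kcal/mol: this step's correction comes to +16.6 kcal/mol. The entropy term alone comes to +14.2 kcal/mol: the product is one molecule where two moved and turned freely, and that motion is now vibration; the rest of the correction, +2.4 kcal/mol, is zero-point energy and thermal enthalpy. Class aside, over 22,021 computed steps in which two molecules become one, none larger than 28 non-hydrogen atoms, the corrections centre on a median of +18.1 kcal/mol, with four in five between +16.1 kcal/mol and +19.7 kcal/mol; a step of an unknown class can go by this: add 18.1 kcal/mol to its electronic reaction energy, give or take 2.0 kcal/mol. That count is mostly of cycloadditions, though, and a whole class of any kind can lie outside its margin, often at about 15 kcal/mol. The 679 steps counted for this class have their median correction at +17.8 kcal/mol, and four in five of the corrections lie between +16.3 kcal/mol and +19.2 kcal/mol; the step told here stands inside that range. For a further step of the class: add 17.8 kcal/mol to its electronic reaction energy to obtain the one in free energy; margin 1.5 kcal/mol (how far that range reaches from its median); it is the correction's spread that the margin measures: how accurate the reaction energy is at this level is another matter. For this step the count of molecules alone leads to -41.6 kcal/mol, the calculation to -43.1 kcal/mol: a gap of 1.5 kcal/mol, inside the count's margin of 2.0 kcal/mol. Worked with the class's median, -59.7 kcal/mol plus 17.8 kcal/mol comes to -41.9 kcal/mol, 1.2 kcal/mol from the computed -43.1 kcal/mol, inside the class's margin of 1.5 kcal/mol; of the two the class's rule lands nearer. The def2-SVP basis is too small for the bonds of oxidised sulfur. This step's electronic reaction energy is better taken from ωB97M-V/def2-TZVP, which on the same geometries gives -50.9 kcal/mol.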